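`C=[CH:7][CH2:1][C:3](N)(O)[O:8]C`

What becomes of the bonds at the reacting atoms in this step, and how far apart do two calculations place its barrier? C3 bears an amino group, a hydroxy group and the oxygen O8, which carries a methyl group, and the fourth bond of C3 runs to the methylene carbon C1. C1 is bonded to C7, the inner carbon of a vinyl group. The step as drawn is `C=[CH:7][CH2:1][C:3](N)(O)[O:8]C>>N[C:3](O)=[CH2:1].C=[CH:7][O:8]C`. In this step, as in every member of its class, a carbon-oxygen bond forms, a carbon-carbon bond breaks, a carbon-oxygen bond breaks and a carbon-carbon single bond becomes a double bond; the members are steps that start from one molecule, all from two public data sets and recomputed here. The class takes in which changing bonds share an atom and leaves out all else in a structure; in size the members go up to 10 non-hydrogen atoms. The reactant is an open chain of four carbons with C3 at one end and the terminal methylene of the vinyl group at the other, and the step turns this one molecule into two. C7-O8 forms between the vinyl carbon and the methoxy oxygen. C1-C7 breaks, which cuts the chain between the methylene carbon and the vinyl group. C3-O8 breaks, which parts the methoxy oxygen from the carbon that bears the amino and hydroxy groups. At the saddle point C7, C1, C3 and O8 form a ring of four atoms. C3-C1 rises to a double bond in `[CH2:1]=[C:3](N)O`, an alkene whose C3 bears the amino and hydroxy groups and whose C1 is now a terminal methylene. C7 of `C=[CH:7][O:8]C`, methyl vinyl ether, bears O8 in place of C1. Gas phase, electronic energies, barriers from the minimum at the reactant end of the path; the geometries come from B3LYP-D3(BJ)/def2-SVP. From M06-2X/def2-TZVP to ωB97M-V/def2-TZVP this step's barrier goes from 78.9 kcal/mol to 77.0 kcal/mol: by -1.9 kcal/mol. The class's own record, 343 steps computed alike: a median move of -2.2 kcal/mol, eight of ten from -3.1 kcal/mol to -0.5 kcal/mol: this step lies inside that span. For a next step of this class computed alike, add the class's median to its barrier at M06-2X/def2-TZVP and allow 1.7 kcal/mol either way for the barrier at ωB97M-V/def2-TZVP: eight of ten or more of the counted steps lay inside. This step itself: 78.9 kcal/mol at M06-2X/def2-TZVP against 77.0 kcal/mol at ωB97M-V/def2-TZVP, 1.9 kcal/mol apart; with the median added 76.7 kcal/mol, 0.3 kcal/mol apart: within the allowance. This step is one of the 343 steps counted.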